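A: The forecaster thought of one cyclic movement on seeing `COC[C:7]#[C:9][C:1](C)(C)[O:4][S:8]C>>COC[C:7](=[C:9]=[C:1](C)C)[S@:8](C)=[O:4]`. The step drawn here, read from left to right, is a [2,3]-sigmatropic rearrangement of a propargylic sulfenate to an allenyl sulfoxide.

B: What can be read off the drawing alone?

A: O4 sits on C1, a tertiary carbon with two methyl groups, and S8 sits on O4 and carries a methyl group of its own. The triple bond runs from C9 to C7, C9 is bonded to C1, and C7 bears the methoxymethyl group. The drawn change is plain: C7-S8 forms, C1-O4 breaks, C7-C9 drops from a triple to a double bond, C9-C1 rises to a double bond and O4-S8 rises to a double bond. The methyl groups and the methoxy end of the chain take no part in the drawn change.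

B: And what ring did the forecaster have in mind?

A: The forecaster pictured a ring of five atoms at the transition state, with S8 swinging over to C7 and C1-O4 lengthening.

B: What did it make of the energy?

A: The forecaster reasoned that the strong sulfur-oxygen double bond of the product would make the step strongly exothermic. It thought that the two methyl groups on C1 would steady positive character there and so help the shift. The forecaster argued that soft and polarizable sulfur would form C7-S8 over a long distance with comparative ease.

B: Which shape did that lead to?

A: An exothermic shift of this kind should have an early transition state. C7-S8 should still be long there, given the large radius of sulfur and the early character of the forming bond. C1-O4 should be only partly broken.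

B: Now the calculation. How high is the climb?

A: Energies are given in electronic energy at B3LYP-D3(BJ)/def2-SVP in the gas phase and a barrier is counted from the reactant at its lowest located minimum, unless something else is named. For this step the calculation has a 17.4 kcal/mol barrier at B3LYP-D3(BJ)/def2-SVP in the gas phase, in electronic energy, above the reactant at its lowest located minimum. The blind forecast of 22.0 kcal/mol for the barrier in electronic energy above the reactant at its lowest located minimum at B3LYP-D3(BJ)/def2-SVP in the gas phase proved 4.6 kcal/mol too high.

B: What kind of path lies behind that number?

A: The optimised structure has a single imaginary frequency of 267i cm-1, and the path has a single stage. C7-S8 makes up 45% of the stretching of the two forming and breaking bonds in the imaginary mode, and C1-O4 makes up 55% of the stretching of the two forming and breaking bonds in the imaginary mode.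

B: And the far end of the path?

A: The step comes with a 4.7 kcal/mol reaction energy at B3LYP-D3(BJ)/def2-SVP in the gas phase, in electronic energy, between the reactant and the product, each at its lowest located minimum. At this level the step proved less favourable than the strongly exothermic one that the forecaster expected.

B: Take the new bond to sulfur.

A: The product has C7-S8 measuring 1.86 Å at the product end of the path, and the optimised saddle point has C7-S8 measuring 2.36 Å at the transition state. The forecast of 2.55 Å for C7-S8 proved 0.19 Å too long.

B: And C1-O4?

A: The path opens with C1-O4 measuring 1.45 Å at the reactant end of the path and arrives at C1-O4 measuring 1.91 Å at the transition state. The forecast of 2.00 Å for C1-O4 proved 0.09 Å too long, which counts as a hit.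

B: How far have the bonds come at the saddle point?

A: By bond order is meant the Wiberg bond order in the IAO basis, by charge the IAO charge. The saddle point shows a bond order of 0.34 for C7-S8 at the transition state and a bond order of 0.45 for C1-O4. Beside them stand a bond order of 1.32 for C9-C1, a bond order of 1.10 for O4-S8 and a bond order of 2.35 for C7-C9. C7-S8 has covered 44% of the way to its product bond order, and C1-O4 has covered 51% of the way to its product bond order. The two forming and breaking bonds have made 47% of their change in bond order on average.

B: Where does the charge sit on the sulfur-oxygen pair?

A: The pair starts with S8 with a charge of 0.32 e at the reactant end of the path and O4 with a charge of -0.51 e. It then has S8 with a charge of 0.64 e at the transition state and O4 with a charge of -0.68 e.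

B: What then of the look of the transition state?

A: The blind forecast that the transition state would be early does not hold: the saddle point is central. Oxidised sulfur needs a larger basis than def2-SVP. B3LYP-D3(BJ)/def2-SVP puts this step's reaction energy too high: on the same geometries ωB97M-V/def2-TZVP gives -2.3 kcal/mol. In electronic energy the step is therefore downhill, not uphill. By experiment this kind of rearrangement runs downhill, even where a calculation makes it uphill: in solution, propargylic sulfenates as a rule turn wholly into the allenyl sulfoxides.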